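Shown `COC[NH2+:1][BH3-:6].C[C:4](C)=[N:3]CC#N>>COC[NH:1][BH2:6].C[CH:4](C)[NH:3]CC#N`, the forecaster pictured one cyclic arrangement in which H6 would pass from boron to C4 and H1 would pass from N1 to N3. As drawn, from left to right, this step is a transfer of two hydrogens from an amine borane to an imine. Partner A is `[BH3-:6][NH2+:1]COC`, which bears N1, B6, H6 and H1, and partner B is `C[C:4](C)=[N:3]CC#N`, which bears N3 and C4. As drawn, B6 carries three hydrogens and N1 carries two, and H6 and H1 are one of each. N1 also bears a methoxymethyl group. C4 is double-bonded to N3 and bears two methyl groups, while N3 bears a cyanomethyl group. H1-N3 and H6-C4 form; H1-N1 and B6-H6 break.

The forecaster reasoned that the methoxymethyl group on N1 would make H1 more acidic and ease its delivery to N3. It expected the same group to dampen the hydridic character of the boron hydrogens slightly. It thought the cyanomethyl group on N3 would make C4 more electrophilic and N3 a poorer base. The two methyl groups on C4 were expected to make that carbon less electrophilic. The forecaster concluded that the balance should leave the barrier from the prereaction complex somewhat below that of a plain acetone-derived imine.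

The forecaster reasoned that the boron-hydrogen bond would be the more hydridic partner and that C4 would be the natural electrophilic site. It expected H6 to lead and H1 to follow, with negative charge building on N3 as help for the second transfer. It pictured H6 close to C4 at the saddle point and H1 still farther from N3. The forecaster concluded that both new bonds would be partly formed and that neither would be complete. It concluded that the transition state should sit centrally.

Now the calculation. Unless something else is named, an energy here is an electronic energy with zero-point energy at ωB97M-V/def2-TZVP on geometries from B3LYP-D3(BJ)/def2-SVP in the gas phase and a barrier is counted from the complex of the two partners. Overall the step comes out with a reaction energy that comes to -24.8 kcal/mol between the minima at the two ends of the path, in electronic energy with zero-point energy at ωB97M-V/def2-TZVP//B3LYP-D3(BJ)/def2-SVP in the gas phase. Reaching the saddle point takes 26.8 kcal/mol of electronic energy to distort partner A into its transition-state shape at B3LYP-D3(BJ)/def2-SVP in the gas phase. The second molecule needs 12.8 kcal/mol of electronic energy to distort partner B into its transition-state shape at B3LYP-D3(BJ)/def2-SVP in the gas phase. Against these stands an electronic interaction energy of -35.2 kcal/mol between the two distorted partners at the transition state at B3LYP-D3(BJ)/def2-SVP in the gas phase. The 26.8 kcal/mol of electronic energy to distort partner A, the 12.8 kcal/mol of electronic energy to distort partner B and the electronic interaction energy of -35.2 kcal/mol between them add up to the barrier of 4.4 kcal/mol in electronic energy above the separated molecules at B3LYP-D3(BJ)/def2-SVP in the gas phase. The frontier orbitals enter as well: the gap from the HOMO of partner B to the LUMO of partner A at B3LYP-D3(BJ)/def2-SVP, 7.7 eV, is larger than the gap from the HOMO of partner A to the LUMO of partner B at B3LYP-D3(BJ)/def2-SVP, 6.6 eV. The climb from the complex is a barrier that comes to 18.1 kcal/mol above the complex of the two partners, in electronic energy with zero-point energy at ωB97M-V/def2-TZVP//B3LYP-D3(BJ)/def2-SVP in the gas phase. The blind forecast of 18.0 kcal/mol for the barrier in electronic energy with zero-point energy above the complex of the two partners at ωB97M-V/def2-TZVP//B3LYP-D3(BJ)/def2-SVP in the gas phase proved 0.1 kcal/mol too low, which counts as a hit.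

The geometry comes next. On the nitrogen side the optimised structures give an H1-N3 distance of 1.02 Å at the product end of the path and an H1-N3 distance of 1.39 Å at the transition state. The forecast of 1.55 Å for H1-N3 proved 0.16 Å too long. The carbon side shows an H6-C4 distance of 1.11 Å at the product end of the path and an H6-C4 distance of 1.48 Å at the transition state. The forecast of 1.45 Å for H6-C4 proved 0.03 Å too short, which counts as a hit. The guess that H1 would be farther from N3 than H6 is from C4 at the saddle point does not hold. Of the breaking bonds, one has an H1-N1 distance of 1.04 Å at the reactant end of the path and an H1-N1 distance of 1.22 Å at the transition state. The other has a B6-H6 distance of 1.23 Å at the reactant end of the path and a B6-H6 distance of 1.35 Å at the transition state.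

The question of how far the bonds have come needs a convention: bond orders are Wiberg bond orders in the IAO basis and charges are IAO charges, at B3LYP-D3(BJ)/def2-SVP. The new bonds stand with H1-N3 with a bond order of 0.38 at the transition state and H6-C4 with a bond order of 0.35. The old ones stand with H1-N1 with a bond order of 0.52 and B6-H6 with a bond order of 0.57. On the side of charge, partner A has given up 0.12 e of charge at the transition state, and partner B has taken up 0.12 e of charge at the transition state. The calculation also yields a synchronicity of 0.95 at the transition state. The path has a single stage. The four forming and breaking bonds have made 37% of their change in bond order on average at the transition state. The blind forecast that the transition state would be central does not hold: the saddle point is early.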